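Cyclopropyl member: `C[N+:2](C)([O-:8])[CH2:3]/[CH:6]=[CH:9]/C1CC1>>C[N:2](C)[O:8][C@@H:9](C1CC1)[CH:6]=[CH2:3]`. Isopropyl member: `CC(C)/[CH:9]=[CH:6]/[CH2:3][N+:2](C)(C)[O-:8]>>CC(C)[C@H:9]([CH:6]=[CH2:3])[O:8][N:2](C)C`. The pair shown is made of two reactions of a single class: each time, from left to right as drawn, a [2,3]-Meisenheimer rearrangement of an allylic amine oxide.

Shared by both members: the reacting atoms with their labels, N2, O8, C3, C6 and C9, and the two methyl groups on N2. Left-hand side, each member: an amine oxide in which N2 has a formal positive charge and O8, bonded to it, a formal negative one. N2 also holds the methylene carbon C3, and C3 is attached to C6, which is double-bonded to C9. Right-hand side, each member: one neutral molecule with no formal charges, where N2 and O8 are still bonded and O8 sits on C9. C9 bears C6, and C6 and C3 make up a terminal vinyl end. Between the two sides, C9-O8 forms and C3-N2 breaks. C6-C3 rises to a double bond, and C9-C6 drops to a single bond. The one changed group: the cyclopropyl member has a three-membered carbon ring, the isopropyl member has a carbon with two methyl groups, each attached through a single carbon. In both members that group sits on C9 on the left-hand side and on C9 on the right-hand side, directly on an atom whose bonds change.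

A difference of 1.0 kcal/mol or less is too close to call; above that, the lower reaction energy is the more negative or less positive one; neither the kind of energy nor the medium changes: each number is an electronic reaction energy in the gas phase; right-hand side less left-hand side, taken between the reactant and the product, each at its lowest located minimum: that is either member's reaction energy; the same structures, those optimised at B3LYP-D3(BJ)/def2-SVP, are used at both levels. For the reaction energy at B3LYP-D3(BJ)/def2-SVP the calculation returns -14.2 kcal/mol for the cyclopropyl member and -16.3 kcal/mol for the isopropyl member; the difference comes to 2.1 kcal/mol, and the lower value belongs to the isopropyl member. The cyclopropyl member has a reaction energy of -12.3 kcal/mol at ωB97M-V/def2-TZVP, the isopropyl member one of -12.7 kcal/mol, 0.4 kcal/mol from each other: no lower member is named. On paper, the isopropyl member's reaction forwards and the cyclopropyl member's backwards add up to an exchange, whose energy is the isopropyl member's reaction energy less the cyclopropyl member's. The step from B3LYP-D3(BJ)/def2-SVP to ωB97M-V/def2-TZVP changes the reaction energy of the cyclopropyl member by +1.9 kcal/mol and that of the isopropyl member by +3.6 kcal/mol: the difference goes from -2.1 kcal/mol to -0.4 kcal/mol, a change of 1.7 kcal/mol. Within the class (128 counted pairs from 81 reactions), the median sizes are 2.7 kcal/mol for the shift of a reaction energy and 0.7 kcal/mol for the change of a difference; in eight pairs out of ten the change stays at 1.2 kcal/mol or less; for the 81 pairs that can be ranked at B3LYP-D3(BJ)/def2-SVP, the ranking at ωB97M-V/def2-TZVP is the same in 63, reversed in none and too close to call in 18; this pair is one of the pairs counted for the class. For one more pair from the class, the difference at B3LYP-D3(BJ)/def2-SVP serves as the estimate at ωB97M-V/def2-TZVP, to within 1.2 kcal/mol eight times out of ten; of the 81 ranked pairs the ranking survives in 63; one reaction energy alone shifts by 2.7 kcal/mol in the median, at least double the 0.7 kcal/mol of a difference; whether either level is right in itself, these counts do not say. Held against that rule, this pair's difference changes by 1.7 kcal/mol, outside the rule's 1.2 kcal/mol; and a ranking is possible at B3LYP-D3(BJ)/def2-SVP (the isopropyl member lower) but not at ωB97M-V/def2-TZVP.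

How often such an estimate holds was counted on some computed cases of the class; for further cases it may hold less often.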